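Read the left side of `COC(=O)[C:2]1=[C:3](C)[O:7][C:10](=[O:6])[C:4]1=[O:8]>>COC(=O)[C:2]([C:3](C)=[O:7])=[C:4]=[O:8].[C-:10]#[O+:6]` and the groups are plain: a methyl ester sits on C2, a methyl group on C3, and the two carbonyl groups of the ring sit on C4 and C10.

As drawn, from left to right, this step is a loss of carbon monoxide from a furan-2,3-dione to an alpha-oxoketene.

The molecule on the left is a single five-membered ring, with one oxygen among its ring atoms and one carbon-carbon double bond. On the right stand two molecules. One is the open-chain ketene `COC(=O)[C:2](=[C:4]=[O:8])[C:3](C)=[O:7]`. The other is carbon monoxide, `[C-:10]#[O+:6]`, drawn with a formal negative charge on carbon and a formal positive charge on oxygen. Two bonds break, both at C10: O7-C10 breaks and C10-C4 breaks. C10 keeps O6 as its only partner, and C10-O6, a double bond in the ring, is drawn triple in the small molecule. O7 is now bonded to C3 alone, and O7-C3 rises to a double bond. C2-C3 drops to a single bond. C3 with its methyl group is now an acetyl group on C2. C4-C2 rises to a double bond, and C4 carries double bonds to C2 and to O8, the ketene unit of the product.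

A reaction energy here is the product side's energy less the reactant side's, taken between the separate, relaxed molecules of the two sides; throughout this class one molecule becomes two; energies, geometries and harmonic frequencies alike come from B3LYP-D3(BJ)/def2-SVP, gas phase; 298.15 K, every species an ideal gas at 1 atm. A correction of -15.2 kcal/mol leads from this step's reaction energy of 19.5 kcal/mol in electronic energy to 4.3 kcal/mol in free energy. The entropy term alone comes to -12.7 kcal/mol: two molecules move and turn freely where one did, and what was vibration is now free motion; zero-point energy and thermal enthalpy make up the other -2.5 kcal/mol of the correction. Class aside, over 8,144 computed steps in which one molecule becomes two, none larger than 24 non-hydrogen atoms, the corrections centre on a median of -15.1 kcal/mol, with four in five between -17.1 kcal/mol and -13.3 kcal/mol; so a step of no known class is estimated by its electronic reaction energy less 15.1 kcal/mol, with 2.0 kcal/mol as the margin. The margin is too narrow for some kinds of splitting, though, which take off about 18 kcal/mol. Narrowed to this class (350 counted steps) the median correction is -15.7 kcal/mol and four in five fall between -16.2 kcal/mol and -14.9 kcal/mol; this step lies inside that range. With the class known, take 15.7 kcal/mol off a further step's electronic reaction energy to get the one in free energy, with a margin of 0.8 kcal/mol, that range's farthest reach from its median; both margins are on the correction between the two kinds of energy, neither on the level's own error. Here the rule by the count of molecules yields 4.4 kcal/mol and the calculation 4.3 kcal/mol: a gap of 0.1 kcal/mol, inside that rule's margin of 2.0 kcal/mol. By the class's median, 19.5 kcal/mol less 15.7 kcal/mol, the estimate for this step is 3.8 kcal/mol: a gap of 0.5 kcal/mol to the computed 4.3 kcal/mol, inside the class's margin of 0.8 kcal/mol; on this step the rule by the count of molecules is the closer of the two. With the geometries unchanged, a better level, ωB97M-V/def2-TZVP, gives this step an electronic reaction energy of +12.0 kcal/mol. In free energy that makes -3.2 kcal/mol, which is downhill, not uphill.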